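Two bonds have to be made in `Cl/[CH:6]=[CH:3]/[CH:7]=[CH2:8].C/[CH:2]=[CH:4]/C=O>>C[C@H:2]1[CH2:8][CH:7]=[CH:3][C@H:6](Cl)[C@@H:4]1C=O`: the new bond C8-C2 and the new bond C6-C4. No bond has to be broken outright. In the first molecule C6 carries the chlorine and is double-bonded to C3, C7 is double-bonded to C8, and a single bond joins C3 to C7. In the second molecule C2 carries a methyl group, C4 carries the formyl group, and a double bond joins C2 to C4. As drawn, C8-C7 drops to a single bond, C3-C6 drops to a single bond, C2-C4 drops to a single bond, and C7-C3 rises to a double bond. The product is a ring of six carbon atoms, C2, C8, C7, C3, C6 and C4, with the chlorine on C6, the formyl group on C4 and the methyl group on C2. The step drawn here, read from left to right, is a Diels-Alder reaction.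

The saddle point and the minima on both sides were optimised at B3LYP-D3(BJ)/def2-SVP, and each other level named below is a single point on those geometries. At the saddle point the reacting atoms form a ring of six atoms, and the shape is endo, with the formyl group s-cis to the C2-C4 double bond. How high is the barrier to this saddle point? How far does that number differ from level to level? And what does the reaction energy come to at each level? What follows is electronic energy at B3LYP-D3(BJ)/def2-SVP in the gas phase, with each barrier counted from the separated molecules, wherever nothing else is named.

Begin with the shifts from the level of the geometry, one level at a time. For the opening single point, in electronic energy in the gas phase, the change from B3LYP-D3(BJ)/def2-SVP to B3LYP/6-31G(d)//B3LYP-D3(BJ)/def2-SVP raises the barrier, counted from the separated molecules, by 11.6 kcal/mol. Next, in electronic energy in the gas phase, the change from B3LYP-D3(BJ)/def2-SVP to M06-2X/6-31G(d)//B3LYP-D3(BJ)/def2-SVP raises the barrier, counted from the separated molecules, by 2.5 kcal/mol. The third single point brings another shift: in electronic energy in the gas phase, the change from B3LYP-D3(BJ)/def2-SVP to M06-2X/def2-TZVP//B3LYP-D3(BJ)/def2-SVP raises the barrier, counted from the separated molecules, by 6.2 kcal/mol. For the closing single point, in electronic energy in the gas phase, the change from B3LYP-D3(BJ)/def2-SVP to ωB97X-D/6-311+G(d,p)//B3LYP-D3(BJ)/def2-SVP raises the barrier, counted from the separated molecules, by 6.6 kcal/mol.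

What are the barriers themselves? The starting value is a barrier that comes to 11.4 kcal/mol above the separated molecules, in electronic energy at B3LYP-D3(BJ)/def2-SVP in the gas phase. In the same order of levels, the calculation next has a barrier that comes to 23.0 kcal/mol above the separated molecules, in electronic energy at B3LYP/6-31G(d)//B3LYP-D3(BJ)/def2-SVP in the gas phase. Then comes a barrier that comes to 13.9 kcal/mol above the separated molecules, in electronic energy at M06-2X/6-31G(d)//B3LYP-D3(BJ)/def2-SVP in the gas phase. The third single point yields a barrier that comes to 17.6 kcal/mol above the separated molecules, in electronic energy at M06-2X/def2-TZVP//B3LYP-D3(BJ)/def2-SVP in the gas phase. The closing single point yields a barrier that comes to 18.0 kcal/mol above the separated molecules, in electronic energy at ωB97X-D/6-311+G(d,p)//B3LYP-D3(BJ)/def2-SVP in the gas phase.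

Now the reaction energies, from the two reactants to the ring. The starting value is a reaction energy of -41.0 kcal/mol between the separate, relaxed molecules of the two sides, in electronic energy at B3LYP-D3(BJ)/def2-SVP in the gas phase. The opening single point has a reaction energy of -30.1 kcal/mol between the separate, relaxed molecules of the two sides, in electronic energy at B3LYP/6-31G(d)//B3LYP-D3(BJ)/def2-SVP in the gas phase. Next stands a reaction energy of -46.3 kcal/mol between the separate, relaxed molecules of the two sides, in electronic energy at M06-2X/6-31G(d)//B3LYP-D3(BJ)/def2-SVP in the gas phase. The third single point yields a reaction energy of -39.2 kcal/mol between the separate, relaxed molecules of the two sides, in electronic energy at M06-2X/def2-TZVP//B3LYP-D3(BJ)/def2-SVP in the gas phase. The closing single point yields a reaction energy of -42.4 kcal/mol between the separate, relaxed molecules of the two sides, in electronic energy at ωB97X-D/6-311+G(d,p)//B3LYP-D3(BJ)/def2-SVP in the gas phase.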